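`CO[C-:7]([CH:3]=[CH2:9])[N+:8]#[C:5]C>>CO[C:7]1=[CH:3][CH2:9][C:5](C)=[N:8]1`

`C[C:5]#[N+:8][C-:7](c1ccc(Br)cc1)[CH:3]=[CH2:9]>>C[C:5]1=[N:8][C:7](c2ccc(Br)cc2)=[CH:3][CH2:9]1`

The pair shown is made of two reactions of a single class: each time, from left to right as drawn, a 1,5-electrocyclisation of a C-vinyl nitrile ylide.

One change separates the two structures: the group on C7 is a methoxy group in the methoxy member and a 4-bromophenyl group in the 4-bromophenyl member. The left-hand side of each is an open chain. C7 carries the negative formal charge and is bonded to C3 and to N8, which carries the positive formal charge. C3 is double-bonded to the terminal methylene carbon C9, N8 is triple-bonded to C5, and C5 bears a methyl group. The right-hand side of each is a neutral five-membered ring of four carbons and one nitrogen.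

The new bond is C5-C9, and it closes that ring. C3-C9 drops to a single bond and C7-C3 rises to a double bond. The link between C5 and N8 is drawn triple on the left and double on the right. Every pair of atoms bonded on the left is also bonded on the right, so no bond is gone outright.

On both sides of each reaction, the changed group sits directly on C7, an atom with a changing bond, C7-C3. On the right, C7 lies two bonds from C5 and two from C9. In the 4-bromophenyl group, the bromine stands para to the ring carbon attached to C7.

For both members the reaction energy is taken between the reactant and the product, each at its lowest located minimum, right-hand side less left-hand side; a difference of 1.0 kcal/mol or less is too close to call; above that, the lower reaction energy is the more negative or less positive one; neither the level nor the medium changes: each number is a reaction energy at B3LYP-D3(BJ)/def2-SVP in the gas phase; the same structures, optimised at B3LYP-D3(BJ)/def2-SVP, are used for both kinds of energy, and the harmonic frequencies come from that level; in the free energies the temperature is 298.15 K and each molecule is an ideal gas at 1 atm.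

For the reaction energy in electronic energy the calculation returns -45.8 kcal/mol for the methoxy member and -43.2 kcal/mol for the 4-bromophenyl member; the methoxy member's reaction energy is the lower of the two, by 2.6 kcal/mol.

Taken in free energy, the reaction energy is -41.8 kcal/mol in the methoxy member's case and -39.6 kcal/mol in the 4-bromophenyl member's: the methoxy member is lower in reaction energy by 2.2 kcal/mol.

The 4-bromophenyl member's reaction energy less the methoxy member's equals the energy of an exchange on paper, in which the 4-bromophenyl member's reaction runs forwards and the methoxy member's backwards.

The step from electronic energy to free energy changes the reaction energy of the methoxy member by +4.0 kcal/mol and that of the 4-bromophenyl member by +3.6 kcal/mol; the difference was +2.6 kcal/mol and becomes +2.2 kcal/mol: a change of 0.4 kcal/mol.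

Within the class (121 counted pairs from 108 reactions), a pair's difference changes by a median of 0.7 kcal/mol, against 3.9 kcal/mol for a reaction energy alone, both as sizes; in eight pairs out of ten the change is 1.1 kcal/mol or less; for the 82 pairs that can be ranked in electronic energy, the ranking in free energy is the same in 79, reversed in none and too close to call in 3; this pair was itself counted for the class.

For a pair of the class that was not counted, estimate the difference in free energy by the one in electronic energy; eight times out of ten the two lie within 1.1 kcal/mol; of the 82 ranked pairs the ranking survives in 79; a difference changes by 0.7 kcal/mol in the median, a reaction energy on its own shifts by 3.9 kcal/mol: at least twice as much; whether the harmonic treatment is right in itself, these counts do not say.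

This pair's own difference changes by 0.4 kcal/mol between the two settings, within the rule's 1.1 kcal/mol; and the methoxy member keeps the lower reaction energy from electronic energy to free energy.

How often such an estimate holds was counted on some computed cases of the class; for further cases it may hold less often.

B3LYP-D3(BJ)/def2-SVP puts the electronic reaction energies too high: on the same geometries ωB97M-V/def2-TZVP gives -54.4 kcal/mol for the methoxy member and -52.4 kcal/mol for the 4-bromophenyl member.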